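`CC[C@@H:1](C)[C:9](=O)[N:2]=[N+:6]=[N-:4]`

A: Start with the acyl azide. C9 is a carbonyl carbon with two neighbours besides its oxygen: C1 on one side and N2 on the other.

B: And what sits on C1?

A: A methyl group, an ethyl group and one hydrogen, so C1 is a stereocentre joined to the carbonyl carbon. N2 opens a chain of three nitrogen atoms: N2 is double-bonded to N6, which bears a formal plus charge, and N6 is double-bonded to N4, which bears a formal minus charge.

B: Write out the reaction.

A: Here it is as drawn: `CC[C@@H:1](C)[C:9](=O)[N:2]=[N+:6]=[N-:4]>>CC[C@@H:1](C)[N:2]=[C:9]=O.[N:6]#[N:4]`.

B: Take the right side atom by atom. Where has C1 gone?

A: It stands on N2 in the product. C9 stands on N2 as well, with its oxygen still attached, so the row runs N2, C9, oxygen. On the left C9 carries three neighbours, and on the right it carries two. N6 and N4 leave as a molecule of dinitrogen.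

B: Then list the bond changes. Which bonds are broken?

A: Two: C1-C9 breaks and N2-N6 breaks. One new bond forms, C1-N2.

B: And the bonds that stay in place?

A: C9-N2 rises to a double bond, which gives the isocyanate group of the product, and N6-N4 rises to a triple bond in the departing dinitrogen.

B: What happens at the stereocentre as drawn?

A: The drawn stereo mark on C1 does not change, with N2 standing where C9 stood. Methyl, ethyl and hydrogen stay on C1 throughout. C1 thus carries its three groups from C9 to N2.

B: So one group shifts from carbon to nitrogen and dinitrogen departs in the same step, and one product molecule carries every carbon atom. How high is the saddle point between these two ends?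

A: Each number in a solvent rests on single points at the gas-phase geometries, in electronic energy at B3LYP-D3(BJ)/def2-SVP, and is set against the gas phase; the barrier is counted from the minimum at the reactant end of the path; up to 0.5 kcal/mol counts as about the same. The calculation finds a barrier of 34.0 kcal/mol in the gas phase.

B: In the conductor-like model acetonitrile lowers the barrier by 1.3 kcal/mol and toluene lowers it by 0.7 kcal/mol.

A: In SMD acetonitrile lowers the barrier by 0.7 kcal/mol and toluene lowers it by 0.2 kcal/mol: the second counts as about the same as in the gas phase.

B: For acetonitrile SMD leaves the barrier 0.6 kcal/mol above the conductor-like model's, the larger of the two gaps between the models.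

A: Charges are IAO charges.

B: The labelled atoms are C1, the carbon bearing the methyl and ethyl groups, C9, the carbonyl carbon, and N2, N6 and N4, the azide chain; at them C1-N2 forms, C1-C9 and N2-N6 break, C9-N2 rises to a double bond and N6-N4 rises to a triple bond.

A: Signs aside, the labelled atoms bear 0.42 e less charge at the transition state than at the reactant end of the path. Of every 100 steps computed alike whose labelled atoms bear over 0.10 e less charge, signs aside, at the transition state, acetonitrile in the conductor-like model lowers the barrier in 31, leaves it about the same in 36 and raises it in 33: this step is one of the 31 with the lower barrier; in SMD acetonitrile lowers this step's barrier. With the geometries unchanged, a better level, ωB97M-V/def2-TZVP, gives this step a gas-phase barrier of 26.1 kcal/mol.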